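`C=C[C:5]#[N+:9][O-:4].O=C1CC[CH:7]=[C:1]1Br`

Start with the ring where the bonds change: five atoms, C5, N9 and O4 from one molecule, C7 and C1 from the other. Note to self: keep those labels straight, they are easy to swap.

The three-atom piece sits in `C=C[C:5]#[N+:9][O-:4]`, a nitrile oxide. C5 is triply bonded to N9, and N9 is singly bonded to O4. N9 carries the formal plus charge, O4 the formal minus. C5 has one substituent, a vinyl group, which stays out of the bond changes as drawn.

The two-atom piece sits in `O=C1CC[CH:7]=[C:1]1Br`, a cyclopentenone with bromine on the alkene. Its ring has five carbons: the carbonyl carbon, two methylene groups, C7 and C1. C1 carries the bromine and is bonded directly to the carbonyl carbon. C7 carries one hydrogen and is bonded to a methylene group.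

Now the reaction, all in one step. C5-C1 forms, joining the nitrile oxide carbon to the bromine-bearing carbon. O4-C7 forms, joining the oxygen to the hydrogen-bearing carbon. In the same step, C1-C7 drops to a single bond and C5-N9 drops to a double bond. Two bonds form and none breaks.

The product is `C=C[C:5]1=[N:9][O:4][C@H:7]2CCC(=O)[C@@:1]12Br`, a neutral bicycle. Its new five-membered ring, an isoxazoline, contains C5, N9, O4, C7 and C1, and it shares C1-C7 with the original carbocycle. Where everything ends up: the vinyl group stays on C5, now a ring carbon next to C1. The bromine stays on C1, now a quaternary carbon bonded to C5, C7, the carbonyl carbon and bromine. The ketone stays next to C1. C7 keeps its hydrogen and now carries the ring oxygen O4. Both C1 and C7 are drawn as stereocentres.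

For this reaction's class there is a card, counted over 34 reactions that we computed ourselves; as drawn, each is a 1,3-dipolar cycloaddition of a nitrile oxide to an alkene, and each has a path that joins its two ends; all of them pair a nitrile oxide with a cyclic enone, and have 10 to 12 non-hydrogen atoms in all. At ωB97M-V/def2-TZVP//B3LYP-D3(BJ)/def2-SVP in the gas phase, all energies are electronic; a barrier counts from the separated molecules. Eight of ten barriers of the card lie between 8.8 kcal/mol and 15.0 kcal/mol; the median is 12.2 kcal/mol. How far such an estimate carries, the members show: left out in turn and given the median of the others, they are missed by 2.3 kcal/mol on the mean; for 41% of them the estimate lies within two kcal/mol. The card's estimate for this reaction, made without it, comes to 12.3 kcal/mol. Calculated, the barrier is 11.3 kcal/mol. Against the card's middle eight tenths this barrier lies inside the span. The estimate is 1.0 kcal/mol too high; this miss is smaller than the card's mean error, 2.3 kcal/mol. At the saddle point, C5-C1 measures 2.11 Å to 2.26 Å in eight of ten of the card's reactions, 2.21 Å by the card's estimate and 2.20 Å in the calculation; O4-C7 measures 2.16 Å to 2.56 Å in eight of ten of the card's reactions, 2.31 Å by the card's estimate and 2.15 Å in the calculation. The saddle point is early, judged by how far the bond changes have come.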